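`Fc1cccc([CH:4]=[CH2:2])c1.FC(F)(F)[C:9](=[O:10])[O:1][OH:8]`

Start at C4. It carries the aryl ring with a fluorine in the meta position, and its double-bond partner C2 is a methylene end. Now turn to the other molecule. O8 holds H8 and is bonded to O1, O1 sits on C9, and C9 carries the double-bonded O10 and a trifluoromethyl group. Here is the step as drawn: `Fc1cccc([CH:4]=[CH2:2])c1.FC(F)(F)[C:9](=[O:10])[O:1][OH:8]>>Fc1cccc([C@@H:4]2[CH2:2][O:8]2)c1.FC(F)(F)[C:9]([OH:10])=[O:1]`. As drawn, from left to right, this step is an epoxidation of an alkene by a peracid (the Prilezhaev reaction).

What must change? C2-O8, C4-O8 and H8-O10 form, while O8-H8 and O8-O1 break. C2-C4 drops to a single bond, O1-C9 rises to a double bond, and C9-O10 drops to a single bond.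

What might you expect from these structures? The forecaster reasoned that the trifluoromethyl group would weaken O8-O1 and make O8 strongly electrophilic. It expected that group to lower the barrier. The forecaster thought that the aryl ring would make the alkene a reasonable nucleophile. It thought that the meta fluorine would take away some of that help. And the energy of the whole step? The forecaster reasoned that a weak O8-O1 bond and a carbon-carbon pi bond would be traded for two carbon-oxygen bonds and a strong acid group. It expected a strongly exothermic step.

Before any number, let us agree on terms: energies are given in electronic energy at ωB97M-V/def2-TZVP//B3LYP-D3(BJ)/def2-SVP in the gas phase and a barrier is counted from the separated molecules, unless something else is named. How high is the barrier, then? The calculation gives an 18.6 kcal/mol barrier at ωB97M-V/def2-TZVP//B3LYP-D3(BJ)/def2-SVP in the gas phase, in electronic energy, above the separated molecules. The blind forecast of 13.0 kcal/mol for the barrier in electronic energy above the separated molecules at ωB97M-V/def2-TZVP//B3LYP-D3(BJ)/def2-SVP in the gas phase turned out 5.6 kcal/mol too low.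

From where did that count start? You have two possible zeros: the separated molecules and the complex they form. Start from the second and the same saddle point carries a 25.8 kcal/mol barrier at ωB97M-V/def2-TZVP//B3LYP-D3(BJ)/def2-SVP in the gas phase, in electronic energy, above the complex of the two partners.

Now keep the geometries and change the level alone. The barrier in electronic energy above the separated molecules in the gas phase, always with the saddle point and the minima on both sides as optimised at B3LYP-D3(BJ)/def2-SVP, comes to 7.3 kcal/mol at B3LYP-D3(BJ)/def2-SVP, 19.7 kcal/mol at M06-2X/6-31G(d), 11.6 kcal/mol at PBE0-D3(BJ)/def2-TZVP, 17.5 kcal/mol at ωB97X-D/def2-SVP and 18.6 kcal/mol at ωB97M-V/def2-TZVP. What does each change come to against the geometry's own level? In electronic energy in the gas phase, the change from B3LYP-D3(BJ)/def2-SVP to M06-2X/6-31G(d)//B3LYP-D3(BJ)/def2-SVP raises the barrier, counted from the separated molecules, by 12.4 kcal/mol. In the same comparison, in electronic energy in the gas phase, the change from B3LYP-D3(BJ)/def2-SVP to ωB97X-D/def2-SVP//B3LYP-D3(BJ)/def2-SVP raises the barrier, counted from the separated molecules, by 10.2 kcal/mol, and in electronic energy in the gas phase, the change from B3LYP-D3(BJ)/def2-SVP to PBE0-D3(BJ)/def2-TZVP//B3LYP-D3(BJ)/def2-SVP raises the barrier, counted from the separated molecules, by 4.3 kcal/mol.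

Where does the step lead? The two sides span a -52.1 kcal/mol reaction energy at ωB97M-V/def2-TZVP//B3LYP-D3(BJ)/def2-SVP in the gas phase, in electronic energy, between the separate, relaxed molecules of the two sides. The blind forecast of -52.0 kcal/mol for the reaction energy in electronic energy between the separate, relaxed molecules of the two sides at ωB97M-V/def2-TZVP//B3LYP-D3(BJ)/def2-SVP in the gas phase turned out 0.1 kcal/mol too high, which counts as a hit. The path itself spans a -57.0 kcal/mol reaction energy at ωB97M-V/def2-TZVP//B3LYP-D3(BJ)/def2-SVP in the gas phase, in electronic energy, between the minima at the two ends of the path. The geometry's own level gives a -56.1 kcal/mol reaction energy at B3LYP-D3(BJ)/def2-SVP in the gas phase, in electronic energy, between the minima at the two ends of the path.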